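The bonds I have to make and break stand in this scheme: `F/[CH:3]=[CH:9]/[CH:6]=[CH2:5].O=C(C(F)(F)F)[C:8]1=[CH:7]CCC1>>O=C(C(F)(F)F)[C@:8]12CCC[C@H:7]1[CH2:5][CH:6]=[CH:9][C@H:3]2F`. C5-C7 forms. C3-C8 forms. Reading the two sides, I find that no atom leaves. C7-C8 drops to a single bond. C5-C6 and C9-C3 each drop to a single bond too. C6-C9 rises to a double bond. A new ring of six atoms closes through C3, C9, C6, C5, C7 and C8. The fluorine stands on C3, and the carbonyl group with its trifluoromethyl group stands on C8.

As drawn, from left to right, this step is a Diels-Alder reaction.

The ring that holds the reacting double bond sits under the diene's two inner atoms, and the group on that ring's reacting carbon points away from them.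

So what does it cost to reach the saddle point? And which number do I call the barrier? I need a convention before I can answer. Here it is: the level is ωB97M-V/def2-TZVP//B3LYP-D3(BJ)/def2-SVP in the gas phase, the energies are given in electronic energy and a barrier is counted from the separated molecules, unless something else is named.

I start from the bare energy. The calculation gives a barrier of 17.4 kcal/mol in electronic energy above the separated molecules at ωB97M-V/def2-TZVP//B3LYP-D3(BJ)/def2-SVP in the gas phase.

Now I go from one kind of energy to the next. I write down a barrier of 19.5 kcal/mol in electronic energy with zero-point energy above the separated molecules at ωB97M-V/def2-TZVP//B3LYP-D3(BJ)/def2-SVP in the gas phase. My next entry is a barrier of 18.6 kcal/mol in enthalpy above the separated molecules at ωB97M-V/def2-TZVP//B3LYP-D3(BJ)/def2-SVP in the gas phase. Then I reach a barrier of 33.5 kcal/mol in free energy (harmonic, 1 atm) above the separated molecules at ωB97M-V/def2-TZVP//B3LYP-D3(BJ)/def2-SVP in the gas phase. Now I change the treatment of the low modes, and I note a barrier of 33.9 kcal/mol in free energy (low modes after Grimme, 1 atm) above the separated molecules at ωB97M-V/def2-TZVP//B3LYP-D3(BJ)/def2-SVP in the gas phase.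

One choice remains. The standard state of a free energy is the fixed reference to which each species is referred, and for a dissolved species that reference is a fixed concentration. On that footing I have a barrier of 31.6 kcal/mol in free energy (harmonic, 1 M) above the separated molecules at ωB97M-V/def2-TZVP//B3LYP-D3(BJ)/def2-SVP in the gas phase. With the low modes treated as before, I settle on a barrier of 32.0 kcal/mol in free energy (low modes after Grimme, 1 M) above the separated molecules at ωB97M-V/def2-TZVP//B3LYP-D3(BJ)/def2-SVP in the gas phase.

Next I leave the geometries alone and change the method. Level after level on the same structures (the saddle point and the minima on both sides, from B3LYP-D3(BJ)/def2-SVP), the barrier in electronic energy above the separated molecules in the gas phase reads 8.7 kcal/mol at B3LYP-D3(BJ)/def2-SVP, 14.5 kcal/mol at M06-2X/6-311+G(d,p), 15.8 kcal/mol at ωB97X-D/6-311+G(d,p), 17.9 kcal/mol at ωB97X-D/def2-TZVP and 17.4 kcal/mol at ωB97M-V/def2-TZVP.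

I also want each shift against the geometry's own level. I take them one at a time. In electronic energy in the gas phase, the change from B3LYP-D3(BJ)/def2-SVP to M06-2X/6-311+G(d,p)//B3LYP-D3(BJ)/def2-SVP raises the barrier, counted from the separated molecules, by 5.8 kcal/mol. Next, in electronic energy in the gas phase, the change from B3LYP-D3(BJ)/def2-SVP to ωB97X-D/6-311+G(d,p)//B3LYP-D3(BJ)/def2-SVP raises the barrier, counted from the separated molecules, by 7.1 kcal/mol. And then, in electronic energy in the gas phase, the change from B3LYP-D3(BJ)/def2-SVP to ωB97X-D/def2-TZVP//B3LYP-D3(BJ)/def2-SVP raises the barrier, counted from the separated molecules, by 9.2 kcal/mol.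

The medium is the last thing to vary. I begin with this one: going from the gas phase to a conductor-like polarizable continuum model of acetonitrile at B3LYP-D3(BJ)/def2-SVP, in electronic energy, moves the barrier, counted from the separated molecules, by 0.4 kcal/mol: the two values count as about the same. Next, going from the gas phase to the SMD (solvation model based on density) continuum model of acetonitrile at B3LYP-D3(BJ)/def2-SVP, in electronic energy, moves the barrier, counted from the separated molecules, by 0.6 kcal/mol: the two values count as about the same. And then, going from the gas phase to a conductor-like polarizable continuum model of toluene at B3LYP-D3(BJ)/def2-SVP, in electronic energy, moves the barrier, counted from the separated molecules, by 0.3 kcal/mol: the two values count as about the same.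

Where does the step lead?

This step has a -34.2 kcal/mol reaction energy in electronic energy between the minima at the two ends of the path at B3LYP-D3(BJ)/def2-SVP in the gas phase.

The path shows a -38.3 kcal/mol reaction energy in electronic energy between the minima at the two ends of the path at ωB97M-V/def2-TZVP//B3LYP-D3(BJ)/def2-SVP in the gas phase.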